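`C/[N:1]=[N+:9](\C)[N-:8]c1ccc(Br)cc1.Cl[C:7]#[CH:2]>>C[N:1]1[N:9](C)[N:8](c2ccc(Br)cc2)[CH:2]=[C:7]1Cl`

`C/[N:1]=[N+:9](\C)[N-:8]C(=O)C(F)(F)F.Cl[C:7]#[CH:2]>>C[N:1]1[N:9](C)[N:8](C(=O)C(F)(F)F)[CH:2]=[C:7]1Cl`

The two reactions shown share their class: either one, taken from left to right as drawn, is a 1,3-dipolar cycloaddition of an azimine to an alkyne.

One group separates the two reactions: the substituent on N8 is a 4-bromophenyl ring in the 4-bromophenyl member and a trifluoroacetyl group in the trifluoroacetyl member. The left-hand side of each reaction holds two separate molecules. One is an open chain of three nitrogen atoms, N1, N9 and N8, with a methyl group on N1 and another on N9, a double bond drawn between N1 and N9, a formal positive charge on N9 and a formal negative charge on N8. The other is the alkyne, with the chlorine on C7, the hydrogen on C2 and a triple bond between those two carbons. The right-hand side of each reaction holds one molecule, a five-membered ring of N1, N9, N8, C2 and C7 that carries no formal charges. Two bonds are new on the right-hand side in both members: N1-C7 forms and N8-C2 forms. N1-N9 drops to a single bond, and C7-C2 drops to a double bond. No pair of atoms bonded on the left-hand side is separated on the right-hand side. The changed group stands directly on N8 on each side of the reaction, and N8 is one of the atoms whose bonds change. In the 4-bromophenyl member a ring carbon makes that attachment and the bromine stands further off, at the opposite ring position; in the trifluoroacetyl member the carbonyl carbon makes it, and the three fluorine atoms stand further off, on the neighbouring carbon.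

Two reaction energies within 1.0 kcal/mol of each other are too close to call; otherwise the more negative one is named as the lower; structures are not part of the comparison: reactants and products are those optimised at B3LYP-D3(BJ)/def2-SVP for both levels; for both members the reaction energy is taken between the separate, relaxed molecules of the two sides, right-hand side less left-hand side; gas phase and electronic energy are common to the four reaction energies.

At B3LYP-D3(BJ)/def2-SVP the 4-bromophenyl member shows a reaction energy of -71.6 kcal/mol, the trifluoroacetyl member one of -69.6 kcal/mol; the 4-bromophenyl member's reaction energy is the lower of the two, by 2.0 kcal/mol.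

The 4-bromophenyl member's reaction energy at ωB97M-V/def2-TZVP amounts to -71.5 kcal/mol, the trifluoroacetyl member's to -66.9 kcal/mol, so that the 4-bromophenyl member lies 4.6 kcal/mol lower.

Run the trifluoroacetyl member's reaction forwards and the 4-bromophenyl member's backwards, on paper: the energy of that exchange is the trifluoroacetyl member's reaction energy less the 4-bromophenyl member's.

The shifts from B3LYP-D3(BJ)/def2-SVP to ωB97M-V/def2-TZVP are +0.1 kcal/mol (the 4-bromophenyl member) and +2.7 kcal/mol (the trifluoroacetyl member); the difference between the two changes by 2.6 kcal/mol, from +2.0 kcal/mol to +4.6 kcal/mol.

For 570 pairs from 377 reactions of the class, one reaction energy shifts by 1.6 kcal/mol and a pair's difference by 1.1 kcal/mol (median sizes); in eight pairs out of ten the difference changes by 2.0 kcal/mol at most; 447 pairs can be ranked at B3LYP-D3(BJ)/def2-SVP, and at ωB97M-V/def2-TZVP the ranking is unchanged in 417, reversed in 1 and lost, as too close, in 29; that count includes this pair.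

On a further pair from this class, the difference at B3LYP-D3(BJ)/def2-SVP serves as the estimate at ωB97M-V/def2-TZVP, to within 2.0 kcal/mol eight times out of ten; the lower member stays the lower in 417 of 447 pairs that can be ranked; single reaction energies are shifted more, but less than twice as much: 1.6 kcal/mol against 1.1 kcal/mol in the median; the 2.0 kcal/mol reflects how the differences scatter, not how accurate either level is.

For this pair the rule is off by 2.6 kcal/mol, a miss outside the 2.0 kcal/mol that covers eight pairs in ten; at B3LYP-D3(BJ)/def2-SVP as at ωB97M-V/def2-TZVP, the lower reaction energy belongs to the 4-bromophenyl member.

How often such an estimate holds was counted on some computed cases of the class; for further cases it may hold less often.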